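`[Rh+2:3]<-1<-2<-3<-4(<-[cH]5[cH]4[cH]3[cH]1[cH-]25)([O:6]C(=[O:1])C(C)(C)C)<-[n:4]1c(c(cnc1-c1scc[cH:5]1)C(OCC)=O)N(N1C(C=C(C)C1=O)=O)C`

Our organic partner is a pyrimidine carrying a thiophene, and it sits on rhodium through ring nitrogen N4, with the thiophene on the ring carbon at one side of that nitrogen: `[Rh+2:3]<-1<-2<-3<-4(<-[cH]5[cH]4[cH]3[cH]1[cH-]25)([O:6]C(=[O:1])C(C)(C)C)<-[n:4]1c(c(cnc1-c1scc[cH:5]1)C(OCC)=O)N(N1C(C=C(C)C1=O)=O)C>>[Rh+2:3]<-1<-2<-3<-45(<-[cH]6[cH]4[cH-]3[cH]1[cH]26)(<-[O:6]=C([OH:1])C(C)(C)C)<-[n:4]1c(-c2scc[c:5]52)ncc(c1N(C)N1C(C=C(C)C1=O)=O)C(OCC)=O`. C5 is the thiophene carbon next to the one bearing the pyrimidine, and H5 is its hydrogen. The step is a metalation of an aromatic carbon by rhodium, with the proton passed to a bound carboxylate. On the other side of N4 the pyrimidine carries an amino nitrogen with a methyl group and an imide ring that has a methyl of its own, and beside that stands an ethyl ester. The source of the coordinates and energies is OrbMol v2, which is a neural network potential. In the starting complex Rh3 bears cyclopentadienyl and pivalate. O6 is the pivalate oxygen on Rh3, and O1 is its carbonyl oxygen. The start is the form with one arm of the carboxylate free, and the cost of reaching it from the chelate is left out. The whole holds a single positive charge overall, and the counterion was left out. The drawing omits it, but at the start C5 is in contact with Rh3. As drawn, Rh3-C5 and H5-O1 form, and C5-H5 breaks. The new ring runs through Rh3, N4, a pyrimidine carbon, a thiophene carbon and C5, and the acid formed stays on the metal through O6. Both ends of the step keep N4 and the cyclopentadienyl ring on Rh3.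

How far must C5 travel to settle on the metal, how does the hydrogen cross to O1, and does O6 hold on meanwhile? What shape does the new ring take at the metal, and what does the crossing cost?

Take the carbon first. Rh3-C5 goes from 2.49 Å before the step to 2.19 Å at the saddle and to 2.01 Å after the step. Then the hydrogen, caught between its two partners. C5-H5 is 1.08 Å before the step and 1.26 Å in the transition state, and at the transition state H5-O1 is 1.35 Å, after the step 0.98 Å. The angle C5-H5-O1 measures 172° at the transition state. Now O6. Rh3-O6 passes from 2.05 Å through 2.10 Å at the saddle point to 2.15 Å. The angles at the metal come next. At the saddle point the angle N4-Rh3-C5 is 78°, after the step 79°, and the angle O6-Rh3-C5 measures 93° at the transition state.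

Now the energies, starting with how they were made. OrbMol v2 was fitted to ωB97M-V/def2-TZVPD, and a small network trained at this level on similar steps corrected its electronic energies. Zero-point energy is not part of the electronic energies, and a hydrogen moves in this step. Gas-phase electronic energy is meant, measured from the starting form. The step asks for an activation barrier of 8.9 kcal/mol. The barrier comes from one starting conformer. The step ends 12.3 kcal/mol below its start, and that leaves an activation barrier of 21.2 kcal/mol for the way back.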